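`[CH:4]#[N+:8][O-:9].CS[CH:5]=[CH2:1]>>CS[C@H:5]1[O:9][N:8]=[CH:4][CH2:1]1`

`[CH:4]#[N+:8][O-:9].Clc1ccc([CH:5]=[CH2:1])cc1>>Clc1ccc([C@@H:5]2[O:9][N:8]=[CH:4][CH2:1]2)cc1`

Each of the two reactions drawn here, read from left to right, is a 1,3-dipolar cycloaddition of a nitrile oxide to an alkene.

The single change between the two structures is the group on C5: the methylthio member carries a methylthio group there, and the 4-chlorophenyl member carries a 4-chlorophenyl group. C5 is an alkene carbon that gains a bond in the reaction, which places the changed group directly on a reacting atom. In the methylthio member, a sulfur atom links C5 to a methyl group; in the 4-chlorophenyl member, a benzene ring is bonded to C5 through one ring carbon and bears chlorine para to that carbon. Both members share the parent nitrile oxide, in which C4 bears one hydrogen and is triple-bonded to N8. N8 carries a positive formal charge and is singly bonded to O9, which carries a negative one. In each alkene, C5 is double-bonded to C1, a methylene end. Two bonds form: C4-C1 and O9-C5. No bond breaks outright as drawn: C4-N8 drops to a double bond, and C1-C5 drops to a single bond. Each product is an isoxazoline free of formal charges, a ring of five atoms in the sequence C5, O9, N8, C4, C1, in which C5 is a stereocentre bearing the changed group.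

The energies at both levels rest on the geometries optimised at B3LYP-D3(BJ)/def2-SVP; either member's barrier starts from the separated molecules; no lower barrier is named where the two lie within 1.0 kcal/mol; the barriers are told in electronic energy, in the gas phase.

At B3LYP/def2-SVP one finds a barrier of 11.6 kcal/mol for the methylthio member and of 13.3 kcal/mol for the 4-chlorophenyl member; between the two lies a gap of 1.7 kcal/mol, the methylthio member being the lower.

For the methylthio member the barrier at B3LYP-D3(BJ)/def2-SVP is 6.6 kcal/mol, for the 4-chlorophenyl member it is 8.1 kcal/mol: the two lie 1.5 kcal/mol apart, and the methylthio member has the lower barrier.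

With the change of level the methylthio member's barrier moves by -5.0 kcal/mol and the 4-chlorophenyl member's by -5.2 kcal/mol; taken as the 4-chlorophenyl member's barrier less the methylthio member's, the gap is +1.7 kcal/mol at B3LYP/def2-SVP and +1.5 kcal/mol at B3LYP-D3(BJ)/def2-SVP, a move of 0.2 kcal/mol.

Among 781 counted pairs that 884 reactions of the class form, the same change of level moves a barrier by 7.6 kcal/mol in the median and a pair's gap by 0.5 kcal/mol, sizes without sign; eight of ten gaps move by 1.2 kcal/mol or less; counted over the 420 pairs whose gap is called at B3LYP/def2-SVP: the same order at B3LYP-D3(BJ)/def2-SVP in 353, the other order in 8, too close to call in 59; this pair is among those counted.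

If a further pair of this class is in question, the estimate of the gap at B3LYP-D3(BJ)/def2-SVP is the gap at B3LYP/def2-SVP, to within 1.2 kcal/mol in eight cases of ten; a barrier by itself moves by 7.6 kcal/mol in the median, at least twice as far as a gap (0.5 kcal/mol); how true either level is lies outside these numbers.

This pair's gap moves by 0.2 kcal/mol, within the 1.2 kcal/mol that eight of ten keep; the order of the two holds, with the methylthio member the lower at B3LYP/def2-SVP as at B3LYP-D3(BJ)/def2-SVP.

How often such an estimate holds was counted on some computed cases of the class; for further cases it may hold less often.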